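`COc1cccc([C:2]2=[CH:3][C@@H:7](C)[O:4][C:8](=O)[CH2:6]2)c1`

On the board we have a methoxyphenyl ring on C2, a methyl group on C7, and the carbonyl carbon C8 next to the methylene C6, all around one ring: `COc1cccc([C:2]2=[CH:3][C@@H:7](C)[O:4][C:8](=O)[CH2:6]2)c1>>COc1cccc([C:2](/[CH:3]=[CH:7]\C)=[CH2:6])c1.O=[C:8]=[O:4]`. The ring has six members: C2, C3, C7, O4, C8 and C6. The methoxy group stands meta to the attachment at C2. Reading across the arrow, we see C6-C8 and C7-O4 break. C6-C2, C3-C7 and O4-C8 each rise to a double bond, and C2-C3 drops to a single bond.

As drawn, from left to right, this step is a retro-hetero-Diels-Alder loss of carbon dioxide from a 3,6-dihydro-2-pyranone to a diene.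

The forecaster reasoned that a strongly bonded leaving fragment like carbon dioxide would place the barrier a bit below that of a plain hydrocarbon case. The forecaster thought that the aryl group on C2 would help only slightly, since it would already be conjugated with C2-C3 in the reactant. The methyl on C7 should weaken C7-O4 slightly and ease its cleavage, and the meta methoxy group should contribute little. For the overall energy the forecaster reasoned that two sigma bonds would give way to two pi bonds. It reasoned that the very strong second carbon-oxygen pi bond and the conjugated new diene would supply the drive, and it expected a mildly downhill electronic energy.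

We need a common footing now: barriers are counted from the reactant at its lowest located minimum; unless something else is named they are given in electronic energy, in the gas phase, at ωB97M-V/def2-TZVP//B3LYP-D3(BJ)/def2-SVP. How high is the climb? The calculation finds a barrier in electronic energy above the reactant at its lowest located minimum at ωB97M-V/def2-TZVP//B3LYP-D3(BJ)/def2-SVP in the gas phase that comes to 46.5 kcal/mol. On the height of this climb, the blind forecast of 42.0 kcal/mol for the barrier in electronic energy above the reactant at its lowest located minimum at ωB97M-V/def2-TZVP//B3LYP-D3(BJ)/def2-SVP in the gas phase came out 4.5 kcal/mol too low.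

Now we go through the other entries for this same saddle point. Zero-point energy is the energy of vibration that a molecule keeps even in its lowest vibrational state. Our first correction brings us to a barrier in electronic energy with zero-point energy above the reactant at its lowest located minimum at ωB97M-V/def2-TZVP//B3LYP-D3(BJ)/def2-SVP in the gas phase that comes to 44.1 kcal/mol. The next line on the board is a barrier in enthalpy above the reactant at its lowest located minimum at ωB97M-V/def2-TZVP//B3LYP-D3(BJ)/def2-SVP in the gas phase that comes to 44.2 kcal/mol. Then we write down a barrier in free energy (harmonic, 1 atm) above the reactant at its lowest located minimum at ωB97M-V/def2-TZVP//B3LYP-D3(BJ)/def2-SVP in the gas phase that comes to 44.4 kcal/mol. With the low modes treated apart, we reach a barrier in free energy (low modes after Grimme, 1 atm) above the reactant at its lowest located minimum at ωB97M-V/def2-TZVP//B3LYP-D3(BJ)/def2-SVP in the gas phase that comes to 44.2 kcal/mol. The final pair on our board is a barrier in free energy (harmonic, 1 M) above the reactant at its lowest located minimum at ωB97M-V/def2-TZVP//B3LYP-D3(BJ)/def2-SVP in the gas phase that comes to 44.4 kcal/mol and a barrier in free energy (low modes after Grimme, 1 M) above the reactant at its lowest located minimum at ωB97M-V/def2-TZVP//B3LYP-D3(BJ)/def2-SVP in the gas phase that comes to 44.2 kcal/mol.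

Where does the step lead? We set down a reaction energy in electronic energy between the minima at the two ends of the path at B3LYP-D3(BJ)/def2-SVP in the gas phase that comes to 1.5 kcal/mol. Beside it stands a reaction energy in electronic energy between the minima at the two ends of the path at ωB97M-V/def2-TZVP//B3LYP-D3(BJ)/def2-SVP in the gas phase that comes to 2.4 kcal/mol. The diene and carbon dioxide give one more entry, a reaction energy in electronic energy between the separate, relaxed molecules of the two sides at ωB97M-V/def2-TZVP//B3LYP-D3(BJ)/def2-SVP in the gas phase that comes to 6.2 kcal/mol. The blind forecast of -6.0 kcal/mol for the reaction energy in electronic energy between the separate, relaxed molecules of the two sides at ωB97M-V/def2-TZVP//B3LYP-D3(BJ)/def2-SVP in the gas phase came out 12.2 kcal/mol too low.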